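Notes to self on the rearrangement of `C=COC/C=C/Cl` into `C=C[C@@H](Cl)CC=O`, labelled as `Cl/[CH:9]=[CH:1]/[CH2:5][O:4][CH:7]=[CH2:6]>>Cl[C@@H:9]([CH2:6][CH:7]=[O:4])[CH:1]=[CH2:5]`.

Start with what sits where. C9 carries the chlorine and is double-bonded to C1. C1 is joined to the methylene C5, and C5 hangs on the ether oxygen O4. On the other side of O4 comes the vinyl group, C7 and then the terminal methylene C6. So the six atoms C9, C1, C5, O4, C7 and C6 make an open chain with a double bond at each end.

Reading across the arrow: C6-C9 forms and O4-C5 breaks. C7-O4 rises to a double bond, which gives the aldehyde. C5-C1 rises to a double bond, which gives the new vinyl group. C6-C7 drops to a single bond, and C1-C9 drops to a single bond. The chlorine stays on C9, which becomes a stereocentre in the product.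

At the saddle point the reacting atoms form a ring of six atoms, and its shape is boat. The saddle point and the minima on both sides were optimised at B3LYP-D3(BJ)/def2-SVP; each further level is a single point on those geometries.

Questions to keep open. How high is the barrier at the geometry's own level? What does each of the other levels do to that number? What does the reaction energy come to at each level?

Convention for these notes: energies are given in electronic energy at B3LYP-D3(BJ)/def2-SVP in the gas phase, unless something else is named, and a barrier is counted from the reactant at its lowest located minimum.

Shifts come ahead of the absolute values, same functional with the other basis set to begin with. Set against B3LYP-D3(BJ)/def2-SVP, B3LYP-D3(BJ)/def2-TZVP//B3LYP-D3(BJ)/def2-SVP lowers the barrier, counted from the reactant at its lowest located minimum, by 1.8 kcal/mol, both in electronic energy in the gas phase. Next level: set against B3LYP-D3(BJ)/def2-SVP, M06-2X/def2-TZVP//B3LYP-D3(BJ)/def2-SVP raises the barrier, counted from the reactant at its lowest located minimum, by 7.8 kcal/mol, both in electronic energy in the gas phase. Then the third functional, one basis set after the other. Set against B3LYP-D3(BJ)/def2-SVP, ωB97M-V/def2-SVP//B3LYP-D3(BJ)/def2-SVP raises the barrier, counted from the reactant at its lowest located minimum, by 8.4 kcal/mol, both in electronic energy in the gas phase. Set against B3LYP-D3(BJ)/def2-SVP, ωB97M-V/def2-TZVP//B3LYP-D3(BJ)/def2-SVP raises the barrier, counted from the reactant at its lowest located minimum, by 6.4 kcal/mol, both in electronic energy in the gas phase.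

Now the barriers themselves, in that same order: the barrier in electronic energy above the reactant at its lowest located minimum in the gas phase, always with the saddle point and the minima on both sides as optimised at B3LYP-D3(BJ)/def2-SVP, comes to 32.8 kcal/mol at B3LYP-D3(BJ)/def2-SVP, 31.0 kcal/mol at B3LYP-D3(BJ)/def2-TZVP, 40.7 kcal/mol at M06-2X/def2-TZVP, 41.3 kcal/mol at ωB97M-V/def2-SVP and 39.2 kcal/mol at ωB97M-V/def2-TZVP.

Reaction energies, again level by level. For the geometry's own level I have a reaction energy of -15.4 kcal/mol in electronic energy between the separate, relaxed molecules of the two sides at B3LYP-D3(BJ)/def2-SVP in the gas phase. The second entry is a reaction energy of -15.7 kcal/mol in electronic energy between the separate, relaxed molecules of the two sides at B3LYP-D3(BJ)/def2-TZVP//B3LYP-D3(BJ)/def2-SVP in the gas phase. After that stands a reaction energy of -13.1 kcal/mol in electronic energy between the separate, relaxed molecules of the two sides at M06-2X/def2-TZVP//B3LYP-D3(BJ)/def2-SVP in the gas phase. The two remaining entries are a reaction energy of -16.1 kcal/mol in electronic energy between the separate, relaxed molecules of the two sides at ωB97M-V/def2-SVP//B3LYP-D3(BJ)/def2-SVP in the gas phase and a reaction energy of -16.2 kcal/mol in electronic energy between the separate, relaxed molecules of the two sides at ωB97M-V/def2-TZVP//B3LYP-D3(BJ)/def2-SVP in the gas phase.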